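In `C[C:3](C)=[N+:9]=[N-:5].C[C:6](C1CCC1)=[CH2:7]>>C[C:3]1(C)[N:9]=[N:5][C@@:6](C)(C2CCC2)[CH2:7]1`, C3 carries two methyl groups and is the carbon end of the diazo group, joined to N9, with N5 at the terminus. On the alkene, C6 carries a methyl group and a cyclobutyl ring, while C7 is a bare methylene end.

Which bonds change? C3-C7 forms and N5-C6 forms, while C3-N9 and C7-C6 each drop to a single bond. The product is a ring of five atoms holding both nitrogens. As drawn, from left to right, this step is a 1,3-dipolar cycloaddition of a diazo compound to an alkene.

How hard should this be? The forecaster reasoned that the partners were mismatched for a fast reaction. It reasoned that the alkene had no electron-withdrawing group and that the diazo carbon was rather electron-rich. It expected a frontier-orbital gap that was not small. It also expected the two groups on C6 to add cost as the new bonds form. The forecaster concluded that the barrier should lie above that of an activated alkene.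

How much energy should the step release? The forecaster reasoned that trading two pi bonds for two new single bonds, while keeping the nitrogen-nitrogen double bond, should release a great deal. It expected the new ring to cost little. Two fully substituted ring carbons and the cyclobutyl group should trim the energy released.

How high is the saddle point? The setting, unless another is named: electronic energy, ωB97M-V/def2-TZVP//B3LYP-D3(BJ)/def2-SVP, the gas phase, with a barrier measured from the separated molecules. The calculation gives a barrier of 12.7 kcal/mol at ωB97M-V/def2-TZVP//B3LYP-D3(BJ)/def2-SVP in the gas phase, in electronic energy, above the separated molecules. The blind forecast of 22.0 kcal/mol for the barrier in electronic energy above the separated molecules at ωB97M-V/def2-TZVP//B3LYP-D3(BJ)/def2-SVP in the gas phase lies 9.3 kcal/mol over the calculated value.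

What does each further kind of energy make of this number? Next comes a barrier of 13.9 kcal/mol at ωB97M-V/def2-TZVP//B3LYP-D3(BJ)/def2-SVP in the gas phase, in electronic energy with zero-point energy, above the separated molecules. After that stands a barrier of 13.2 kcal/mol at ωB97M-V/def2-TZVP//B3LYP-D3(BJ)/def2-SVP in the gas phase, in enthalpy, above the separated molecules. The step to free energy brings a barrier of 26.8 kcal/mol at ωB97M-V/def2-TZVP//B3LYP-D3(BJ)/def2-SVP in the gas phase, in free energy (harmonic, 1 atm), above the separated molecules. The treatment of low modes after Grimme gives each vibration an entropy between that of a harmonic oscillator and that of a free rotor, closer to the rotor the softer the vibration, while zero-point energy and enthalpy stay harmonic. That treatment yields a barrier of 27.4 kcal/mol at ωB97M-V/def2-TZVP//B3LYP-D3(BJ)/def2-SVP in the gas phase, in free energy (low modes after Grimme, 1 atm), above the separated molecules. With the other standard state, the count reaches a barrier of 25.5 kcal/mol at ωB97M-V/def2-TZVP//B3LYP-D3(BJ)/def2-SVP in the gas phase, in free energy (low modes after Grimme, 1 M), above the separated molecules. Its harmonic counterpart is a barrier of 24.9 kcal/mol at ωB97M-V/def2-TZVP//B3LYP-D3(BJ)/def2-SVP in the gas phase, in free energy (harmonic, 1 M), above the separated molecules.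

From where else can the count start? The climb comes out as a barrier of 17.9 kcal/mol at ωB97M-V/def2-TZVP//B3LYP-D3(BJ)/def2-SVP in the gas phase, in electronic energy, above the complex of the two partners. The free-energy count from that complex stands at a barrier of 20.2 kcal/mol at ωB97M-V/def2-TZVP//B3LYP-D3(BJ)/def2-SVP in the gas phase, in free energy (low modes after Grimme, 1 M), above the complex of the two partners.

Where does the step lead? The calculation assigns it a reaction energy of -45.0 kcal/mol at ωB97M-V/def2-TZVP//B3LYP-D3(BJ)/def2-SVP in the gas phase, in electronic energy, between the separate, relaxed molecules of the two sides. The blind forecast of -35.0 kcal/mol for the reaction energy in electronic energy between the separate, relaxed molecules of the two sides at ωB97M-V/def2-TZVP//B3LYP-D3(BJ)/def2-SVP in the gas phase lies 10.0 kcal/mol over the calculated value. The path shows a reaction energy of -39.0 kcal/mol at ωB97M-V/def2-TZVP//B3LYP-D3(BJ)/def2-SVP in the gas phase, in electronic energy, between the minima at the two ends of the path. The same minima have a reaction energy of -30.0 kcal/mol at B3LYP-D3(BJ)/def2-SVP in the gas phase, in electronic energy, between the minima at the two ends of the path.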